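I begin with the drawing: `Fc1ccc([C:3]#[N+:7][CH2-:9])cc1.c1ccc([C:4]#[CH:5])nc1>>Fc1ccc([C:3]2=[N:7][CH2:9][C:4](c3ccccn3)=[CH:5]2)cc1`. The forecaster reasoned on sight that this dipole should be very reactive. I carry that thought along. Now the name and the roles. The step drawn here, read from left to right, is a 1,3-dipolar cycloaddition of a nitrile ylide to an alkyne. Partner A is `[CH2-:9][N+:7]#[C:3]c1ccc(F)cc1`, which bears C3, N7 and C9, and partner B is `[CH:5]#[C:4]c1ccccn1`, which bears C4 and C5.

I read the atoms one at a time. C3 carries the fluorophenyl ring. The fluorine stands para to C3 on that ring. C3 is triply bonded to N7. N7 is bonded to C9. N7 bears the formal positive charge. C9 is a methylene end and bears the formal negative charge. So C3, N7 and C9 make a chain of three atoms. In partner B, C4 and C5 are triply bonded. C4 carries the pyridine ring, at the ring carbon next to the ring nitrogen. C5 is the terminal carbon and holds a hydrogen.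

Now the product. Two bonds form: C3-C5 and C9-C4. The product holds a five-membered ring with one nitrogen in it. As drawn, C3 is double-bonded to N7 there, and C4 is double-bonded to C5. C9 is a methylene group between N7 and C4. The fluorophenyl ring stays on C3. The pyridine ring stays on C4. That much I can read off.

What should each end do? The forecaster argued, probably mistakenly, that C9 should be the strongly nucleophilic end of the dipole; in a nitrile ylide like this one, the nucleophilic end is usually the nitrile carbon, C3. From its probably mistaken premise, it reasoned that C3 should be the electrophilic end. The forecaster thought the fluorophenyl group should give C3 only mild stabilisation. It inferred that the dipole should keep a small gap between its frontier orbitals. The forecaster concluded that the filled orbital of the ylide and the empty orbital of the alkyne should make the closure fast. It reasoned that the height of the barrier should be set by that reactivity.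

Then the two bonds. The forecaster expected them to form out of step. It reasoned, mistakenly, that the pyridine ring should make C4 the place where charge is best received; that ring makes the far carbon, C5, the electrophilic one. It expected C9 to reach C4 first. The forecaster judged that C3-C5 should lag. Having taken C9 for the nucleophilic end, it argued that C3 should be the less reactive end of the dipole. It expected C9-C4 to be the tighter contact at the transition state and C3-C5 the looser one. The forecaster reasoned that a fast and strongly downhill closure should leave the geometry close to the separated partners. It concluded that the transition state should be early.

I turn to the calculation now. Unless something else is named, an energy here is an electronic energy at ωB97M-V/def2-TZVP on geometries from B3LYP-D3(BJ)/def2-SVP in the gas phase, and a barrier is counted from the complex of the two partners. I start with the frontier orbitals of the two partners. The calculation places the HOMO of partner A at -5.5 eV at B3LYP-D3(BJ)/def2-SVP and the LUMO of partner A at -1.6 eV at B3LYP-D3(BJ)/def2-SVP. Partner B has the HOMO of partner B at -6.9 eV at B3LYP-D3(BJ)/def2-SVP and the LUMO of partner B at -1.5 eV at B3LYP-D3(BJ)/def2-SVP. Across the pair, the gap from the HOMO of partner B to the LUMO of partner A at B3LYP-D3(BJ)/def2-SVP, 5.3 eV, is larger than the gap from the HOMO of partner A to the LUMO of partner B at B3LYP-D3(BJ)/def2-SVP, 4.1 eV.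

Next I count the price of bending each partner, then what the two get back from each other. The 7.9 kcal/mol of electronic energy to distort partner A, the 5.3 kcal/mol of electronic energy to distort partner B and the electronic interaction energy of -11.1 kcal/mol between them add up to the barrier of 2.1 kcal/mol in electronic energy above the separated molecules at B3LYP-D3(BJ)/def2-SVP in the gas phase.

I change the zero now. How high is the climb from the complex? The calculation gives a barrier in electronic energy above the complex of the two partners at ωB97M-V/def2-TZVP//B3LYP-D3(BJ)/def2-SVP in the gas phase that comes to 10.8 kcal/mol. The blind forecast of 10.0 kcal/mol for the barrier in electronic energy above the complex of the two partners at ωB97M-V/def2-TZVP//B3LYP-D3(BJ)/def2-SVP in the gas phase was 0.8 kcal/mol too low, which counts as a hit.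

Where does the path end? Next comes a -95.2 kcal/mol reaction energy in electronic energy between the minima at the two ends of the path at ωB97M-V/def2-TZVP//B3LYP-D3(BJ)/def2-SVP in the gas phase. The path has a single stage.

I go to the saddle point itself. The optimised structure has C3-C5 at 2.36 Å at the transition state. The forecast of 2.60 Å for C3-C5 was 0.24 Å too long. Then comes C9-C4 at 2.62 Å. The forecast of 2.25 Å for C9-C4 was 0.37 Å too short. For scale, the ring in the computed product has C3-C5 at 1.47 Å at the product end of the path and C9-C4 at 1.50 Å.

One question remains: how far have the bonds come? By bond order is meant the Wiberg bond order in the IAO basis, by charge the IAO charge, at B3LYP-D3(BJ)/def2-SVP. The transition state has a C3-C5 bond order of 0.24 at the transition state and a C9-C4 bond order of 0.14. Inside the partners it has a C5-C4 bond order of 2.59 and a C9-N7 bond order of 1.53. C3-C5 stands at 21% of its change in bond order. C9-C4 stands at 14% of its change in bond order. The two forming bonds have made 18% of their change in bond order on average. The calculation also assigns a synchronicity of 0.80 at the transition state. The blind forecast that the transition state would be early holds: this is an early transition state.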